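How much of the new ring bond exists at the top of the climb, when a five-atom chain closes on itself?

The step as drawn is `CCC[C:3]([N-:4][N+:5]#[C:2]C)=[O:8]>>CCC[c:3]1[n:4][n:5][c:2](C)[o:8]1`.

As drawn, from left to right, this step is a ring closure of an N-acyl nitrile imine to a 1,3,4-oxadiazole.

What has to change? On the left, C2 carries a methyl group and a triple bond to N5, which bears a formal positive charge. N5 is joined to N4, which bears a formal negative charge, and N4 is joined to the acyl carbon C3. C3 holds a propyl group and a double bond to O8. C2 and O8 are the two ends of the chain, and they are the atoms that meet, so a five-membered ring closes with C2, N5, N4, C3 and O8 as its members. C2-O8 is the new bond. In the ring as drawn, C3-O8 drops to a single bond, N4-C3 rises to a double bond, and the triple bond C2-N5 has become a double bond.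

How wide is the gap between the two ends at the saddle point? The optimised structure has C2-O8 measuring 2.33 Å at the transition state, against C2-O8 measuring 1.36 Å at the product end of the path.

The next questions concern bond orders and charges: the charges are IAO charges and the bond orders are of Wiberg's kind, in the IAO basis, at B3LYP-D3(BJ)/def2-SVP.

How far has each bond come at the saddle point? C2-O8 has made 15% of its change in bond order at the transition state, with a C2-O8 bond order of 0.21. Along the chain, the calculation has an N4-C3 bond order of 1.23, a C2-N5 bond order of 2.28 and a C3-O8 bond order of 1.62. This is an early transition state. Along the path the bonds change in one stage.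

Does charge shift on the two atoms that meet? O8 has -0.48 e on O8 at the reactant end of the path and -0.48 e on O8 at the transition state. C2 has 0.09 e on C2 at the reactant end of the path and 0.18 e on C2 at the transition state.

How high is the climb? For the energies, barriers are counted from the minimum at the reactant end of the path; unless something else is named they are given in electronic energy with zero-point energy, in the gas phase, at ωB97M-V/def2-TZVP//B3LYP-D3(BJ)/def2-SVP. The calculation gives a 4.3 kcal/mol barrier in electronic energy with zero-point energy above the minimum at the reactant end of the path at ωB97M-V/def2-TZVP//B3LYP-D3(BJ)/def2-SVP in the gas phase.

Where does the step end? The computed step ends with a reaction energy of -39.1 kcal/mol in electronic energy with zero-point energy between the minima at the two ends of the path at ωB97M-V/def2-TZVP//B3LYP-D3(BJ)/def2-SVP in the gas phase.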